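Begin with what the drawing settles. The trimethylsilyl member runs as `C[Si](C)(C)/[CH:8]=[CH:1]/[CH:3]=[CH2:5].FC[CH:7]=[O:2]>>C[Si](C)(C)[C@@H:8]1[CH:1]=[CH:3][CH2:5][C@@H:7](CF)[O:2]1`. The hydrogen member starts from `[CH2:5]=[CH:3][CH:1]=[CH2:8]` and the same aldehyde, `[O:2]=[CH:7]CF`. The one change is the group on C8, and C8 is itself a reacting atom: C8-O2 forms there, while C5-C7 forms at the other end of the chain. The fluoromethyl group, the same in both members, stands on C7, the carbon that gains that other new bond. C7-O2, C1-C8 and C3-C5 each drop to a single bond, and C1-C3 rises to a double bond. A ring of six atoms closes.

What could a silyl group on that carbon do to the step? The forecaster reasoned that it would raise the diene's filled orbital and concentrate it at C5. It expected that to ease the closing of C5-C7 and to give the trimethylsilyl member the lower barrier. It also guessed a figure for the gap between the two barriers.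

The level is ωB97M-V/def2-TZVP//B3LYP-D3(BJ)/def2-SVP in the gas phase, the energies are given in electronic energy and a barrier is counted from the separated molecules, unless something else is named. The barrier in electronic energy above the separated molecules at ωB97M-V/def2-TZVP//B3LYP-D3(BJ)/def2-SVP in the gas phase of the trimethylsilyl member lies 1.7 kcal/mol below that of the hydrogen member. The blind forecast that the trimethylsilyl member would have the lower barrier holds: the barrier in electronic energy above the separated molecules at ωB97M-V/def2-TZVP//B3LYP-D3(BJ)/def2-SVP in the gas phase for the hydrogen member, 24.0 kcal/mol, is higher than that for the trimethylsilyl member, 22.3 kcal/mol. As to the size of the gap, the blind forecast of 1.5 kcal/mol for the gap by which the trimethylsilyl member would lie below the other, both barriers taken in electronic energy above the separated molecules at ωB97M-V/def2-TZVP//B3LYP-D3(BJ)/def2-SVP in the gas phase, came out 0.2 kcal/mol too small, which counts as a hit.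

A barrier is a single number, though, and a sceptic wants to see the atoms. What has to be known next is where the two new bonds stand at the transition state, where the reacting atoms form a ring of six atoms, exo in both members. By bond order is meant the Wiberg bond order in the IAO basis, at B3LYP-D3(BJ)/def2-SVP. The group stands on C8. How long, then, is C8-O2? C8-O2 at the transition state of the trimethylsilyl member, 2.14 Å, is longer than that bond at the transition state of the hydrogen member, 2.06 Å. Does the other end of the chain stay as it was? C5-C7 at the transition state of the trimethylsilyl member, 2.00 Å, is shorter than that bond at the transition state of the hydrogen member, 2.05 Å.

Two lengths are still only two lengths. How far have the two forming bonds come? The mean share of their change in bond order that the two forming bonds have made at the transition state of the hydrogen member, 40%, and that at the transition state of the trimethylsilyl member, 41%, are about the same. And how evenly do they change? The synchronicity at the transition state of the trimethylsilyl member, 0.78, is smaller than that at the transition state of the hydrogen member, 0.86. Within the trimethylsilyl member, which bond has gone on? C5-C7 is further along than C8-O2 at the transition state of the trimethylsilyl member. Where on the path do these saddle points stand? The transition state is central in both members.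

What remains to be checked is where the step ends, once the ring is closed. The reaction energy in electronic energy between the separate, relaxed molecules of the two sides at ωB97M-V/def2-TZVP//B3LYP-D3(BJ)/def2-SVP in the gas phase for the hydrogen member, -29.8 kcal/mol, is lower than that for the trimethylsilyl member, -26.7 kcal/mol. What do the barriers look like at the level of the geometries? The barrier in electronic energy above the separated molecules at B3LYP-D3(BJ)/def2-SVP in the gas phase for the trimethylsilyl member, 15.2 kcal/mol, is lower than that for the hydrogen member, 18.1 kcal/mol.

And the C8-O2 distance at the transition state, does it go along with the barrier in this pair?

In this pair the lower barrier in electronic energy above the separated molecules at ωB97M-V/def2-TZVP//B3LYP-D3(BJ)/def2-SVP in the gas phase goes with the longer C8-O2 distance at the transition state.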